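Read off the drawn structures, the reactant `C[C:5](=[CH:3]\O)/[C:9](O)=[CH:6]\N` is an open chain of four reacting carbons in the sequence C3, C5, C9, C6. The terminal carbon C3 bears a hydroxyl group and a hydrogen. The other terminal carbon, C6, bears an amino group and a hydrogen. Of the two inner carbons, C5 carries a methyl group and C9 a second hydroxyl group. In the product `C[C:5]1=[C:9](O)[CH:6](N)[CH:3]1O` the two ends of the chain are joined, so a ring of four atoms closes. The bond C3-C6 forms. The bond C5-C3 drops to a single bond, and so does C9-C6. The bond C9-C5 rises to a double bond. No bond breaks outright.

From the structures one would expect a single reorganisation of the chain. The forecaster reasoned that nothing but the ring bond is made and that no intermediate should appear, so that the path would run in one stage. The forecaster argued that the heteroatom lone pairs delocalise into the open chain and that the product should give up much of this. It reasoned that the product would therefore lie above the reactant, so the transition state should be late. For the barrier, the forecaster thought that the end groups could ease the closure somewhat, while the conjugation lost on the way up should work against that. It therefore expected a demanding climb.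

To follow the path, two conventions are needed. For the energies, barriers are counted from the minimum at the reactant end of the path; unless something else is named they are given in electronic energy, in the gas phase, at B3LYP-D3(BJ)/def2-SVP. For the bonds, the bond orders are of Wiberg's kind, in the IAO basis.

The quantity to watch is the separation of the two chain ends. The calculation gives a point on the reactant side of the summit: at 50% of the stretch of the path in which the bonds change the electronic energy at B3LYP-D3(BJ)/def2-SVP in the gas phase is 33.2 kcal/mol above the minimum at the reactant end of the path, with C3-C6 at 2.37 Å (bond order 0.30). Where does the summit itself lie? According to the calculation, the transition state lies at 61% of the stretch of the path in which the bonds change. On its position: the blind forecast that the transition state would be late does not hold: judged by how far the bond changes have come, the transition state is central.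

Beyond the summit the thing to look at is again the contact between the chain ends, now on the product side. There the calculation finds that at 76% of the stretch of the path in which the bonds change the electronic energy at B3LYP-D3(BJ)/def2-SVP in the gas phase is 31.2 kcal/mol above the minimum at the reactant end of the path, with C3-C6 at 2.02 Å (bond order 0.66). On the form of the path: the blind forecast that the path would run in one stage holds: along the path the bonds change in one stage.

How high is the climb? For the path's own summit the calculation gives a barrier of 35.5 kcal/mol in electronic energy above the minimum at the reactant end of the path at B3LYP-D3(BJ)/def2-SVP in the gas phase. A single-point evaluation on the same geometries gives a barrier of 36.9 kcal/mol in electronic energy above the minimum at the reactant end of the path at ωB97M-V/def2-TZVP//B3LYP-D3(BJ)/def2-SVP in the gas phase. As for the height, the blind forecast of 38.0 kcal/mol for the barrier in electronic energy above the minimum at the reactant end of the path at B3LYP-D3(BJ)/def2-SVP in the gas phase came out 2.5 kcal/mol too high.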